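`CC(=O)[CH:9]=[N+:7]=[N-:2].c1ccc(CC[C:1]#[CH:3])cc1`

We have two bonds to make, C9-C3 and N2-C1, and none to break outright, in the reaction on the board: `CC(=O)[CH:9]=[N+:7]=[N-:2].c1ccc(CC[C:1]#[CH:3])cc1>>CC(=O)[C@H:9]1[N:7]=[N:2][C:1](CCc2ccccc2)=[CH:3]1`. The step drawn here, read from left to right, is a 1,3-dipolar cycloaddition of a diazo compound to an alkyne.

Let us read the drawing atom by atom. In the diazo compound C9 carries one hydrogen and the acetyl group, and it is joined to N7, which is joined in turn to N2, the terminal nitrogen. N7 bears the formal positive charge and N2 the formal negative charge. In the alkyne, C3 is the terminal carbon with its hydrogen, and C1 carries the two methylene groups that lead to the phenyl ring. So the ends of the chain C9, N7, N2 meet the two ends of C3-C1: C9 goes to C3 and N2 goes to C1. On the right of the arrow C9, N7, N2, C1 and C3 close a five-membered ring. C9 keeps the acetyl group and its hydrogen, and C1 keeps its chain. C9-N7 drops to a single bond. C3-C1 is drawn triple on the left and double on the right, and the two formal charges are gone.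

We have three things to ask of the path: where the transition state lies, how high it stands, and how far the forming bonds have come there. Two conventions come before any number. Energies are given in electronic energy at B3LYP-D3(BJ)/def2-SVP in the gas phase and a barrier is counted from the complex of the two partners, unless something else is named. Charges are IAO charges and bond orders are Wiberg bond orders in the IAO basis.

Now we put our eyes on C9-C3 and N2-C1. 4% of the way along the stretch of the path in which the bonds change, the electronic energy at B3LYP-D3(BJ)/def2-SVP in the gas phase lies 13.3 kcal/mol above the complex of the two partners; C9-C3 measures 2.53 Å (bond order 0.07), N2-C1 measures 2.55 Å (0.06).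

Where does the transition state lie? The transition state is reached at 32% of the stretch of the path in which the bonds change.

How high does it stand? The climb comes out as a barrier of 21.6 kcal/mol at B3LYP-D3(BJ)/def2-SVP in the gas phase, in electronic energy, above the complex of the two partners, beside a barrier of 23.7 kcal/mol at ωB97M-V/def2-TZVP//B3LYP-D3(BJ)/def2-SVP in the gas phase, in electronic energy, above the complex of the two partners.

How far have the forming bonds come at the transition state? At the transition state the two forming bonds stand, on average, at 28% of their change in bond order; under 40% counts as early and over 60% as late, so it is early; the per cent of the stretch measures something else, the place on the way.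

At the transition state the reacting atoms form a ring of five atoms, and the carbonyl group on C9 stands s-trans. The path runs in one stage.

Beyond the transition state we look again at C9-C3 and N2-C1. 97% of the way along the stretch of the path in which the bonds change, the electronic energy at B3LYP-D3(BJ)/def2-SVP in the gas phase lies 32.8 kcal/mol below the complex of the two partners; C9-C3 measures 1.53 Å (bond order 0.99), N2-C1 measures 1.57 Å (0.98).

At 97% of that stretch the path is not yet at its end: the energy there lies 6.6 kcal/mol above the minimum at the product end of the path. The calculation gives a reaction energy of -39.4 kcal/mol at B3LYP-D3(BJ)/def2-SVP in the gas phase, in electronic energy, between the minima at the two ends of the path.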